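What could the forecaster see? It could see the structures of the step and the bonds that change, and it could see no number of the calculation. The step as drawn is `CC(=O)N(C)[C@@H]1C[C@H:6]2[CH:7]=[CH:5][C@@H:4]1[N:9]=[N:3]2>>CC(=O)N(C)[C@@H]1C[CH:6]=[CH:7][CH:5]=[CH:4]1.[N:3]#[N:9]`.

The step drawn here, read from left to right, is a retro-Diels-Alder loss of dinitrogen from the bicyclic adduct of an azine and an alkene.

The drawing alone settles a good deal. The reactant has a ring of six carbons, and the two nitrogens N3 and N9 span it from C6 to C4. The ring carbon beside C4 carries the amide group, and a methylene links that carbon to C6. C6-N3 and N9-C4 break, and the two nitrogens leave as dinitrogen, so the double bond N3-N9 becomes a triple bond. In the ring that stays behind, C5-C7 drops to a single bond, while C6-C7 and C4-C5 rise to double bonds.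

Three things have to be known: how high the climb is, how far C6-N3 and N9-C4 stretch at the transition state, and whether that point stands close to the reactant.

The forecaster reasoned that dinitrogen would be an exceptionally stable fragment to shed, and that the conjugated diene would add to the gain. The driving force should therefore be large. The forecaster argued that the double bond C5-C7 would leave the new diene already partly prepared. The forecaster judged that these features should keep the barrier down. With so much energy to be released, the transition state should come early. The forecaster pictured the two carbon-nitrogen bonds stretched only moderately at that point. The forecaster reasoned that the amide group beside C4 could ease the lengthening of N9-C4, and it guessed a slightly longer value there than for C6-N3.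

Now the energies have to be checked. The level is M06-2X/def2-TZVP//B3LYP-D3(BJ)/def2-SVP in the gas phase, the energies are given in electronic energy and a barrier is counted from the reactant at its lowest located minimum, unless something else is named. The two ends of the step are separated by a -40.8 kcal/mol reaction energy at M06-2X/def2-TZVP//B3LYP-D3(BJ)/def2-SVP in the gas phase, in electronic energy, between the separate, relaxed molecules of the two sides.

And how high is the climb between them? The calculation gives a barrier of 11.3 kcal/mol at M06-2X/def2-TZVP//B3LYP-D3(BJ)/def2-SVP in the gas phase, in electronic energy, above the reactant at its lowest located minimum. The blind forecast of 22.0 kcal/mol for the barrier in electronic energy above the reactant at its lowest located minimum at M06-2X/def2-TZVP//B3LYP-D3(BJ)/def2-SVP in the gas phase proved 10.7 kcal/mol too high.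

How far have the carbon-nitrogen bonds stretched at the top? The optimised structures have C6-N3 at 1.52 Å at the reactant end of the path, and then C6-N3 at 1.83 Å at the transition state. The forecast of 2.05 Å for C6-N3 proved 0.22 Å too long.

Across the bridge stand N9-C4 at 1.51 Å at the reactant end of the path, and then N9-C4 at 1.84 Å at the transition state. The forecast of 2.09 Å for N9-C4 proved 0.25 Å too long.

A length leaves one question open: how much of each bond remains there? The bond orders are of Wiberg's kind, in the IAO basis and the charges are IAO charges, at B3LYP-D3(BJ)/def2-SVP. The breaking bonds show C6-N3 with a bond order of 0.58 at the transition state and N9-C4 with a bond order of 0.58. The ring carries C6-C7 with a bond order of 1.25, C4-C5 with a bond order of 1.25 and C5-C7 with a bond order of 1.59. Between the nitrogens there is N3-N9 with a bond order of 2.31.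

Does charge move along a breaking bond? Its carbon end starts with C6 with a charge of -0.05 e at the reactant end of the path and comes to C6 with a charge of -0.07 e at the transition state. Its nitrogen end starts with N3 with a charge of -0.11 e at the reactant end of the path and comes to N3 with a charge of -0.08 e at the transition state.

How many stages does the path have, and do the two bonds keep pace? The path runs in one stage, and along the path N9-C4 and C6-N3 change together.

One question is left: where on the path does the top stand? The two breaking bonds have made 38% of their change in bond order on average at the transition state. The blind forecast that the transition state would be early holds: this is an early transition state.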